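In `Br[C:5]([CH:9]=[CH2:3])=[CH2:4].C/[N:1]=[CH:8]/c1cccc(Cl)c1>>C[N:1]1[CH2:3][CH:9]=[C:5](Br)[CH2:4][C@H:8]1c1cccc(Cl)c1`, the bromine atom sits on C5, an inner carbon of the chain that runs through C4, C5, C9 and C3. The two ends of that chain, C4 and C3, are unsubstituted methylene carbons, and C9 carries a single hydrogen. In the partner, N1 bears a methyl group, while C8 bears one hydrogen and a phenyl ring with a chlorine atom in the meta position. The step drawn here, read from left to right, is a hetero-Diels-Alder reaction of a diene with a heterodienophile. Two bonds form as drawn, C4-C8 and C3-N1, and they close a six-membered ring of N1, C3, C9, C5, C4 and C8. C5-C9 rises to a double bond, C4-C5 and C9-C3 each drop to a single bond, and C8-N1 drops to a single bond. Bromine stays on C5, the methyl group on N1 and the chlorinated phenyl ring on C8.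

The transition state has a ring of six reacting atoms and is exo. The saddle point and the minima on both sides were optimised at B3LYP-D3(BJ)/def2-SVP. Two further levels, B3LYP-D3(BJ)/def2-TZVP and ωB97M-V/def2-TZVP, are single points on those geometries. How high does the saddle point stand above the separated molecules, and how far does that height differ from one level to the next? What follows is electronic energy at B3LYP-D3(BJ)/def2-SVP in the gas phase, with each barrier counted from the separated molecules, wherever nothing else is named.

Only the basis set differs in the level taken next: going from B3LYP-D3(BJ)/def2-SVP to B3LYP-D3(BJ)/def2-TZVP//B3LYP-D3(BJ)/def2-SVP, in electronic energy in the gas phase, raises the barrier, counted from the separated molecules, by 3.7 kcal/mol. The remaining level differs in both functional and basis set: going from B3LYP-D3(BJ)/def2-SVP to ωB97M-V/def2-TZVP//B3LYP-D3(BJ)/def2-SVP, in electronic energy in the gas phase, raises the barrier, counted from the separated molecules, by 6.7 kcal/mol. As for the height of the barrier itself, one set of structures, the saddle point and the minima on both sides as optimised at B3LYP-D3(BJ)/def2-SVP, gives a barrier in electronic energy above the separated molecules in the gas phase of 13.9 kcal/mol at B3LYP-D3(BJ)/def2-SVP, 17.6 kcal/mol at B3LYP-D3(BJ)/def2-TZVP and 20.6 kcal/mol at ωB97M-V/def2-TZVP.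

How much energy separates the ring from the two starting molecules at each level? The calculation arrives at a reaction energy of -32.1 kcal/mol at B3LYP-D3(BJ)/def2-SVP in the gas phase, in electronic energy, between the separate, relaxed molecules of the two sides. Next comes a reaction energy of -25.0 kcal/mol at B3LYP-D3(BJ)/def2-TZVP//B3LYP-D3(BJ)/def2-SVP in the gas phase, in electronic energy, between the separate, relaxed molecules of the two sides. The list closes with a reaction energy of -33.7 kcal/mol at ωB97M-V/def2-TZVP//B3LYP-D3(BJ)/def2-SVP in the gas phase, in electronic energy, between the separate, relaxed molecules of the two sides.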